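Make-and-break list for `O=[CH:3][O:9][CH:1]=O>>O=[C:1]=[O:9].O=[CH2:3]`: C3-H1 forms, while C1-H1 and C3-O9 break. The steps of one class all share one pattern of changing bonds between the same elements; in this step a carbon-hydrogen bond forms, a carbon-hydrogen bond breaks, a carbon-oxygen bond breaks and a carbon-oxygen single bond becomes a double bond; the members are steps that start from one molecule, taken from two public data sets and computed anew. The sorting looks at the changing bonds and at which of them share an atom, at nothing beyond in the molecule; the members hold up to 9 non-hydrogen atoms.

The reactant is formic anhydride, one open-chain molecule: two formyl groups joined through the bridging oxygen O9. C1 bears H1, a doubly bonded oxygen and O9. C3 bears a hydrogen of its own, a doubly bonded oxygen and O9. Neither carbon carries any substituent beyond these, and the whole molecule holds five non-hydrogen atoms, three of them oxygen. No atom bears a formal charge in any of the three species. H1 is the atom that changes hands: it starts on C1 and ends on C3, a carbon it is not bonded to in the reactant. O9 changes partners too: it starts with a single bond to each carbon and ends bonded to C1 alone, where C1-O9 rises to a double bond. At the saddle point the reacting atoms C1, H1, C3 and O9 form a ring of four atoms. Two molecules come out of the one: C1 is now the carbon of carbon dioxide, with two doubly bonded oxygens and no hydrogen, and C3 is now the carbon of formaldehyde, bearing two hydrogens.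

Gas phase, electronic energies, barriers from the minimum at the reactant end of the path; the geometries come from B3LYP-D3(BJ)/def2-SVP. At B3LYP-D3(BJ)/def2-SVP this step's barrier is 53.4 kcal/mol, at ωB97M-V/def2-TZVP 56.8 kcal/mol: a move by +3.4 kcal/mol. That move has a median of +2.5 kcal/mol in its class (64 steps computed alike) and runs from +1.3 kcal/mol to +4.9 kcal/mol in eight of ten: this step lies inside that span. For a next step of this class computed alike, add the class's median to its barrier at B3LYP-D3(BJ)/def2-SVP and allow 2.4 kcal/mol either way for the barrier at ωB97M-V/def2-TZVP: of the steps counted, eight of ten or more bear that out. Taken as it is, this step's barrier at B3LYP-D3(BJ)/def2-SVP misses the one at ωB97M-V/def2-TZVP by 3.4 kcal/mol; with the median added it reads 55.9 kcal/mol and misses by 0.9 kcal/mol: within the allowance. This step is itself among the 64 steps counted.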